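Which bonds have to be made and which broken in `CC(C)[C:9]#[N+:6][O-:8].CO[C:7]#[CH:3]>>CO[c:7]1[o:8][n:6][c:9](C(C)C)[cH:3]1`? C9-C3 forms and O8-C7 forms, and the drawing shows none that breaks. Look at where those atoms sit before you go on. On the left of the arrow, C9 is triple-bonded to N6, N6 carries the formal plus charge, and O8, bound to N6, carries the formal minus charge. The alkyne `[CH:3]#[C:7]OC` has its triple bond between C3 and C7; C3 bears a hydrogen, and C7 bears the methoxy oxygen. On the right, `CO[c:7]1[cH:3][c:9](C(C)C)[n:6][o:8]1` has a ring that runs from C9 to N6, on to O8, C7 and C3, and back to C9. Count the atoms of that ring and you reach five. C7 keeps its methoxy group, C3 keeps its hydrogen, and C9 keeps the group it came with.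

What do all six members share? The same alkyne comes in each, C9-C3 and O8-C7 are the new bonds in each, and at the transition state the reacting atoms form a ring of five atoms. The labels C9, N6, O8, C7 and C3 mean the same atoms throughout.

What differs, then? One place only: the group on C9. It stands directly on a reacting atom, and as drawn it takes part in neither new bond. You can sort the members by the atom that joins this group to C9. Three have a saturated carbon there: the ethyl member, `CC[C:9]#[N+:6][O-:8]`, the isopropyl member, `CC(C)[C:9]#[N+:6][O-:8]`, and the cyclopropyl member, `[O-:8][N+:6]#[C:9]C1CC1`, whose group closes a three-membered ring of its own. Two have a carbon that belongs to a double bond or a benzene ring: the vinyl member, `C=C[C:9]#[N+:6][O-:8]`, and the 3-cyanophenyl member, `N#Cc1cccc([C:9]#[N+:6][O-:8])c1`, whose cyano group stands two ring bonds from the ring carbon attached to C9. One has silicon there: the trimethylsilyl member, `C[Si](C)(C)C#[N+][O-]`, with three methyl groups on that silicon. You see the same difference in the products. Compare `COc1cc(-c2cccc(C#N)c2)no1` with `COc1cc([Si](C)(C)C)no1`: the ring is the same, and the link from the group to that ring is a carbon-carbon bond in one and a carbon-silicon bond in the other.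

Three questions now stand open. How high is the climb in each member? Does the reaction energy change along with it? And do the distances at the saddle point differ from one sorting of the members to the next?

Begin with the climb. The level is ωB97M-V/def2-TZVP//B3LYP-D3(BJ)/def2-SVP in the gas phase, the energies are given in electronic energy and a barrier is counted from the complex of the two partners, unless something else is named. In rising order of the barrier in electronic energy above the complex of the two partners at ωB97M-V/def2-TZVP//B3LYP-D3(BJ)/def2-SVP in the gas phase: the cyclopropyl member, 18.4 kcal/mol, and the 3-cyanophenyl member, 18.6 kcal/mol, and the isopropyl member, 18.8 kcal/mol, and the vinyl member, 19.0 kcal/mol, and the ethyl member, 19.4 kcal/mol, about the same; the trimethylsilyl member, 24.3 kcal/mol. Across the six, the calculation comes to a range of 5.9 kcal/mol between the lowest and the highest value of the barrier in electronic energy above the complex of the two partners at ωB97M-V/def2-TZVP//B3LYP-D3(BJ)/def2-SVP in the gas phase in the series.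

Now take one other quantity at a time, and start with the whole step. Keep the order of the barriers in mind as you read the next one. In rising order of the reaction energy in electronic energy between the minima at the two ends of the path at ωB97M-V/def2-TZVP//B3LYP-D3(BJ)/def2-SVP in the gas phase: the 3-cyanophenyl member, -90.9 kcal/mol; the cyclopropyl member, -89.0 kcal/mol, and the vinyl member, -88.7 kcal/mol, and the isopropyl member, -88.6 kcal/mol, and the ethyl member, -88.4 kcal/mol, about the same; the trimethylsilyl member, -73.5 kcal/mol.

Next, the geometry. What distances separate the atoms of the two new bonds at the saddle point? Go through the members in the sorting you made from the drawings. With a saturated carbon on C9, the optimised structures have 2.16 Å for C9-C3 and 2.68 Å for O8-C7 at the transition state of the ethyl member, 2.17 Å for C9-C3 and 2.65 Å for O8-C7 at the transition state of the isopropyl member and 2.19 Å for C9-C3 and 2.59 Å for O8-C7 at the transition state of the cyclopropyl member. With a carbon of a double bond or a benzene ring on C9, they have 2.17 Å for C9-C3 and 2.70 Å for O8-C7 at the transition state of the vinyl member and 2.16 Å for C9-C3 and 2.76 Å for O8-C7 at the transition state of the 3-cyanophenyl member. With silicon on C9, the optimised structure has 2.15 Å for C9-C3 and 2.49 Å for O8-C7 at the transition state of the trimethylsilyl member.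

Distances are one view of a saddle point, and bond orders are another. The bond orders are of Wiberg's kind, in the IAO basis, at B3LYP-D3(BJ)/def2-SVP. Where on the path do these saddle points stand? The transition state is early in all six members. And how far have the two new bonds come? Take one member from each part of your sorting, and read the two bonds side by side. With a saturated carbon on C9, C9-C3 has covered 22% of the way to its product bond order at the transition state of the ethyl member, and O8-C7 has covered 11% of the way to its product bond order. With a carbon of a benzene ring on C9, C9-C3 has covered 23% of the way to its product bond order at the transition state of the 3-cyanophenyl member, and O8-C7 has covered 10% of the way to its product bond order. With silicon on C9, C9-C3 has covered 25% of the way to its product bond order at the transition state of the trimethylsilyl member, and O8-C7 has covered 14% of the way to its product bond order.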